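`CC(=O)OCc1cccc[c:1]1[N+:4]#[C-:6]`

The reacting centre is C1, one of the six carbon atoms of a benzene ring. C1 carries N4, and N4 is joined by a triple bond to C6, the terminal atom of the group. As drawn, N4 bears a formal positive charge and C6 a formal negative charge. The ring carbon next to C1 carries a methylene group. Through an oxygen atom, this methylene group is tied to an acetyl group, so the ester group is separated from the ring by the methylene group.

The reaction as drawn is `CC(=O)OCc1cccc[c:1]1[N+:4]#[C-:6]>>CC(=O)OCc1cccc[c:1]1[C:6]#[N:4]`. The step drawn here, read from left to right, is a rearrangement of an isocyanide to a nitrile.

Reading across the arrow gives the bonds that change: C1-N4 breaks and C1-C6 forms. The two changing bonds share C1. N4 and C6 are joined by a triple bond on both sides, and the formal charges of the left side are absent on the right. On the left, C6 has a single neighbour, N4, whereas N4 has two, C1 and C6. On the right, C6 has two neighbours, C1 and N4, and N4 has a single neighbour, C6. The methylene group, the ester group and the other five ring carbons are drawn the same on both sides. Both structures hold the same atoms, so the drawings differ only in which atom of the group is attached to C1.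

The drawings leave several things open. How high is the barrier between the two ends of the path? Where on the path does the transition state lie? Do the two bonds change together or one after the other? And what energy separates the two ends?

What follows is electronic energy at B3LYP-D3(BJ)/def2-SVP in the gas phase wherever nothing else is named, with each barrier counted from the minimum at the reactant end of the path. For the bonds, bond orders are Wiberg bond orders in the IAO basis and charges are IAO charges.

Along the path, two distances from C1 are the ones to watch: one to C6, the atom that has to become bonded to the ring, and one to N4, the atom that has to leave it. 3% into the stretch of the path in which the bonds change, the electronic energy at B3LYP-D3(BJ)/def2-SVP in the gas phase stands at 20.5 kcal/mol above the minimum at the reactant end of the path; C1-C6 is 2.27 Å long (bond order 0.05), C1-N4 is 1.43 Å long (0.96).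

The next place to look is the top of the climb, where the same two distances and their bond orders describe the saddle point. 62% into that stretch the energy stands at 41.8 kcal/mol; C1-C6 is 1.64 Å long (bond order 0.68), C1-N4 is 1.78 Å long (0.45). The calculation puts the climb at a 41.8 kcal/mol barrier in electronic energy above the minimum at the reactant end of the path at B3LYP-D3(BJ)/def2-SVP in the gas phase, beside a 36.7 kcal/mol barrier in electronic energy above the minimum at the reactant end of the path at ωB97M-V/def2-TZVP//B3LYP-D3(BJ)/def2-SVP in the gas phase. As for the place of the saddle point, the transition state lies at 62% of the stretch of the path in which the bonds change, and judged by how far the bond changes have come, the transition state is late.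

Each of the two bonds can now be placed on the path by one number of its own. C1-C6 is half changed at 53% of the stretch of the path in which the bonds change, and C1-N4 is half changed at 56% of that stretch. The path runs in one stage.

Past the saddle point, the two distances from C1 remain the things to look at. 75% into the stretch of the path in which the bonds change, the electronic energy at B3LYP-D3(BJ)/def2-SVP in the gas phase stands at 39.0 kcal/mol above the minimum at the reactant end of the path; C1-C6 is 1.58 Å long (bond order 0.83), C1-N4 is 1.95 Å long (0.26). The point at 75% of that stretch is not the path's end: its energy stands 58.1 kcal/mol above the minimum at the product end of the path. The step has a reaction energy in electronic energy between the minima at the two ends of the path at B3LYP-D3(BJ)/def2-SVP in the gas phase that comes to -19.1 kcal/mol.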